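I start from the drawing that the forecaster saw: `c1cc(cn(CCCC(F)(F)F)c1=O)-c1c([n:3]([CH2:9])c2ccc(cc12)F)C.O=C([CH:8]=[CH2:6])OC>>[CH2:6]([CH:8]C(OC)=O)[CH2:9][n:3]1c2c(c(-c3ccc(n(c3)CCCC(F)(F)F)=O)c1C)cc(F)cc2`. Its first thought was of a carbon radical at C9 that should attack the terminal carbon C6.

I read the drawing myself before going on. The substrate has an unpaired electron on C9, the methylene carbon bonded to the ring nitrogen N3. The methyl acrylate has its double bond between C6 and C8. C8 bears the ester group. C9-C6 forms. C6-C8 becomes single. In the product the unpaired electron sits on C8.

In kind, the step is an addition of a carbon radical to an alkene bearing an acceptor group.

Now the forecaster's reasoning, one step at a time. The forecaster reasoned that the lone pair on N3 would give C9 only modest help. It expected a fairly reactive, mildly nucleophilic radical. The forecaster thought that this polarity should suit the alkene. It argued that charge should flow toward the ester group at the saddle point and lower the barrier. The forecaster reasoned that the step should release energy because a sigma bond would replace a pi bond. It also thought that the carbonyl would stabilise the new radical. The forecaster concluded that the transition state should be early, with a long forming bond.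

Then the height. The forecaster assumed that the large substrate would hold the methyl acrylate by dispersion and stacking. It reasoned that part of this binding should be given up at the saddle point. It expected the loss of soft modes to add a further free-energy cost on top of the electronic barrier.

Now I want numbers. Behind both energies and geometries stands OrbMol v2 (a neural network potential). Gas-phase free energy (298 K and 1 atm, low modes treated after Grimme) is meant, counted from the partners' complex.

I begin with the bond that forms. The new link shows a C9-C6 separation of 2.25 Å in the transition structure. The forecast of 2.29 Å for C9-C6 is 0.04 Å longer than the calculated value. Then I note a C9-C6 length of 1.56 Å at the product end.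

I move to the alkene bond and write down C6-C8 at 1.32 Å at the start of the path, C6-C8 at 1.36 Å at the saddle and C6-C8 at 1.49 Å at the product end. I also check the link between the ring nitrogen and the methylene carbon, with N3-C9 at 1.36 Å at the path's start, N3-C9 at 1.37 Å at the transition state and N3-C9 at 1.45 Å at the product end.

Energy is my last question. The step as a whole comes with a -11.2 kcal/mol reaction energy from one end of the path to the other. For the height I commit to what the calculation has, a barrier of 9.5 kcal/mol. The blind forecast of 10.0 kcal/mol for the barrier lies 0.5 kcal/mol over the calculated value. Just one starting arrangement and conformer of the partners was followed. The potential mimics ωB97M-V with def2-TZVPD.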